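Which bonds are gone, and which are new, on the product side of the step `N#C[C:8]1=[C:4](C#N)[C@@:9]2(C3CCC3)[CH:3]=[CH:7][C@@H:10]1[CH2:11][CH2:6]2>>N#C[c:8]1[c:4](C#N)[c:9](C2CCC2)[cH:3][cH:7][cH:10]1.[CH2:11]=[CH2:6]`?

Of the two carbons that carry the breaking bonds on the ring side, C9 bears a cyclobutyl group and C10 a hydrogen. C4, bonded to C9, and C8, bonded to C10, each carry a cyano group. C3 and C7 each carry one hydrogen, and C6 and C11 are both methylene carbons.

The step drawn here, read from left to right, is a retro-Diels-Alder loss of an alkene from a bicyclooctadiene to an arene.

The reactant `N#C[C:8]1=[C:4](C#N)[C@@:9]2(C3CCC3)[CH:3]=[CH:7][C@@H:10]1[CH2:11][CH2:6]2` is a bicyclic molecule in which C9 and C10 are joined by three two-carbon bridges: C4-C8, C7-C3 and C11-C6. The bridges through C4-C8 and C7-C3 are each drawn with a double bond, and the bridge through C11-C6 is saturated. The product side holds two separate molecules. One is `N#C[c:8]1[cH:10][cH:7][cH:3][c:9](C2CCC2)[c:4]1C#N`, a benzene ring whose carbons are C9, C4, C8, C10, C7 and C3; it has cyano groups on two neighbouring carbons and the cyclobutyl group on the ring carbon next to them. The other is ethene, `[CH2:11]=[CH2:6]`, made up of C6 and C11.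

C9-C6 breaks and C10-C11 breaks. No pair of atoms that is unbonded in the reactant is bonded on the product side. C11-C6 rises to a double bond. C9-C4, C9-C3, C8-C10 and C10-C7, drawn single in the reactant, gain double-bond character as bonds of the benzene ring. C4-C8 and C7-C3, drawn double in the reactant, are bonds of that same ring on the product side.

Reaction energies are differences between the separate, relaxed molecules of the two sides; electronic energies in the gas phase are used throughout; the two levels differ in how the energy is computed, not in the structures: the geometries are those of B3LYP-D3(BJ)/def2-SVP.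

This step's reaction energy is -7.4 kcal/mol at B3LYP/def2-SVP and 1.4 kcal/mol at B3LYP-D3(BJ)/def2-SVP: the reaction energy shifts by +8.8 kcal/mol; the reaction energy's sign turns between the two levels.

Among the 149 steps counted for this class, the median shift is +8.0 kcal/mol and eight of ten fall between +7.2 kcal/mol and +9.4 kcal/mol; this step, one of those counted, lies inside that span.

As to a further step of the class, the estimate of the reaction energy at B3LYP-D3(BJ)/def2-SVP is the value at B3LYP/def2-SVP plus 8.0 kcal/mol; 1.4 kcal/mol is the margin, that span's farthest reach from its median; what the margin covers is the shift's spread among the counted steps, not the error of either level.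

Applied to this step, the rule turns -7.4 kcal/mol into 0.6 kcal/mol (plus 8.0 kcal/mol); at B3LYP-D3(BJ)/def2-SVP the calculation gives 1.4 kcal/mol, a gap of 0.8 kcal/mol, inside the margin.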